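How high is the barrier of the step `C(C[N:2]([C@@H](C)C(O)=O)[C@H]1CCN(c2c(cn3c(c(cc(C(=O)O)c3=O)-c3c(F)cc(F)cc3)n2)F)C1)C[CH2:3][Br:8]>>n12c(c(cc(c2=O)C(=O)O)-c2c(cc(F)cc2)F)nc(N2C[C@@H]([N+:2]3([C@H](C(=O)O)C)[CH2:3]CCC3)CC2)c(c1)F.[Br-:8]`, and how long are N2-C3 and C3-Br8 in the transition structure?

The forecaster could see the structures, the bonds that change, the level and the medium, but it could see no number of the calculation. Read left to right, the step is a cyclisation in which an amine displaces bromide from its own chain. In the reactant N2 carries a ring carbon, a carbon bearing a methyl group and a carboxylic acid group, and a chain of four carbons that ends in C3, which bears Br8. The new bond N2-C3 forms and C3-Br8 breaks. The product holds a five-membered ring with a positively charged nitrogen, beside a bromide ion.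

The forecaster reasoned that a neutral molecule would give a separated cation and anion here. It argued that in the gas phase only the molecule itself would stabilise the growing charges. It expected that lack to raise the barrier. Bromide should be a good leaving group, and the ring closure should carry a small penalty. The forecaster judged that the substituents on the nitrogen and the neighbouring acid would raise the barrier. It also expected the acid proton to reach the departing bromide, and that contact should offset part of the cost of separating the charges. The large ring system should also help to hold the charges. The forecaster pictured a late transition state. It reasoned that charge separation in the gas phase would demand substantial nitrogen bonding before bromide could leave. It expected C3-Br8 to be stretched and N2-C3 to be advanced at that point.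

Both energies and geometries come from a neural network potential, OrbMol v2. Barriers start from the path's first minimum, as gas-phase electronic energy. GFN2-xTB gave the bond orders, of Wiberg's kind.

The step has a barrier of 29.7 kcal/mol. The blind forecast of 24.0 kcal/mol for the barrier lay 5.7 kcal/mol too low. Closure of the ring comes with a reaction energy of 7.0 kcal/mol, between the path's two minima, where the products lie together as an ion pair. The barrier belongs to a single initial conformer.

Turning to the breaking bond, the reactant has a C3-Br8 separation of 1.95 Å at the reactant end. The saddle point has C3-Br8 of length 2.57 Å at the saddle, with a bond order of 0.50 for C3-Br8. The guess of 2.60 Å for C3-Br8 turned out 0.03 Å too long.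

For the new bond, the product has N2-C3 of length 1.54 Å at the end of the path. The computed saddle point shows N2-C3 of length 1.97 Å at the saddle point, with a bond order of 0.38 for N2-C3. The guess of 2.05 Å for N2-C3 came out 0.08 Å too long. The potential aims to copy ωB97M-V in def2-TZVPD. The uphill reaction energy belongs to the gas phase. A polar solvent stabilises the ammonium and bromide ions, and there such a ring closure runs downhill.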